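What are the size and sign of the change in this step's barrier between two kinds of calculation on one set of geometries, does the step go with its class, and what allowance does a next step of the class need?

The groups at the reacting atoms read straight off the drawing, `C/[C:8](C[C:9](=O)[OH:2])=[CH:7]\N>>C[C:8]1([CH:7](N)[OH:2])C[C:9]1=O`: C7 carries an amino group and a hydrogen, C8 carries a methyl group and a methylene carbon, and that methylene carbon links C8 to C9, the carbon of a carboxylic acid whose hydroxyl oxygen is O2. Sorted by what happens to the bonds, this step stands with steps that start from one molecule, from a public data set, recomputed alike, in which likewise a carbon-carbon bond forms, a carbon-oxygen bond forms, a carbon-oxygen bond breaks and a carbon-carbon double bond becomes a single bond. Membership goes by the changing bonds and by which of them share an atom, not by what else the molecule bears; the largest member has 10 non-hydrogen atoms.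

The reactant `C/[C:8](=[CH:7]\N)C[C:9](=O)[OH:2]` is an enamine and a carboxylic acid in one molecule. C9-C8 forms between the carboxyl carbon and the methyl-bearing alkene carbon, and C7-O2 forms between the amino-bearing carbon and the hydroxyl oxygen. C9-O2 breaks, and C8-C7 drops to a single bond. At the saddle point the reacting atoms form a ring of four atoms: C8, C7, O2 and C9. The product `C[C:8]1([CH:7](N)[OH:2])C[C:9]1=O` has a new three-membered ring of C8, C9 and the methylene carbon, with C9 as its ketone carbon. C7, attached to that ring at C8, now bears the amino group, O2 as a hydroxyl group, and a hydrogen.

The geometries come from B3LYP-D3(BJ)/def2-SVP; the barriers, electronic energies in the gas phase, count from the minimum at the reactant end of the path. +0.5 kcal/mol: by so much this step's barrier moves from B3LYP-D3(BJ)/def2-SVP, 72.8 kcal/mol, to ωB97M-V/def2-TZVP, 73.3 kcal/mol. Over 125 steps of the class, computed alike, that change has a median of +0.1 kcal/mol; its middle eight tenths run from -1.9 kcal/mol to +3.1 kcal/mol: this step lies inside that span. The class's median move is small, +0.1 kcal/mol, so it is the allowance that counts; take the barrier at B3LYP-D3(BJ)/def2-SVP of a next step computed alike and add the median of its class; the barrier at ωB97M-V/def2-TZVP should lie within 3.0 kcal/mol of that: eight of ten or more of the counted steps lay inside. This step itself: 72.8 kcal/mol at B3LYP-D3(BJ)/def2-SVP against 73.3 kcal/mol at ωB97M-V/def2-TZVP, 0.5 kcal/mol apart; with the median added 72.9 kcal/mol, 0.4 kcal/mol apart: within the allowance. This step belongs to the 125 steps counted.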